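`CCC[CH2:9][C@H:6](C)[O:2][C:8](SC)=[S:4]`

C6 carries a methyl group, a hydrogen and the oxygen O2. Its neighbour C9 carries a propyl chain and, among its hydrogens, H9. O2 is bonded to C8, and C8 also holds a methylthio group and the sulfur S4, drawn double-bonded. So H9 at one end and S4 at the other belong to the same molecule, with C9, C6, O2 and C8 lying between them. Drawn out, the step is `CCC[CH2:9][C@H:6](C)[O:2][C:8](SC)=[S:4]>>CCC/[CH:9]=[CH:6]\C.CS[C:8](=[O:2])[SH:4]`. The step drawn here, read from left to right, is a Chugaev elimination. On the right the carbon chain has lost both H9 and O2 and is an alkene, with the methyl and propyl groups on the same side of the double bond; the former H9 now sits on S4 in the other fragment. Two bonds break, H9-C9 and C6-O2, and one forms, H9-S4. C9-C6 rises to a double bond, O2-C8 rises to a double bond, and C8-S4 drops to a single bond. In the transition state the reacting atoms form a ring of six atoms.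

What should happen, going by the structures alone? The forecaster reasoned that the path would run in a single stage, with one transition state and no intermediate. The forecaster expected H9-S4 to form before C6-O2 had got far. It thought the carbon-oxygen bond would be the costliest part of the change, and that the hydrogen shift would help it along. The forecaster concluded that the transition state would be central. The forecaster guessed a figure for the barrier as well.

For the energies along the way, unless something else is named, an energy here is an electronic energy at B3LYP-D3(BJ)/def2-SVP in the gas phase and a barrier is counted from the minimum at the reactant end of the path. For the bonds, charges are IAO charges and bond orders are Wiberg bond orders in the IAO basis. The three to watch are H9-S4, H9-C9 and C6-O2. Once 3% of the stretch of the path in which the bonds change lies behind, the electronic energy at B3LYP-D3(BJ)/def2-SVP in the gas phase has come to 13.0 kcal/mol above the minimum at the reactant end of the path; H9-S4 measures 2.34 Å (bond order 0.03), H9-C9 measures 1.10 Å (0.90), C6-O2 measures 1.61 Å (0.77).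

Where does the transition state lie? The transition state is reached at 58% of the stretch of the path in which the bonds change. The blind forecast that the transition state would be central holds: the three forming and breaking bonds have made 45% of their change in bond order at the transition state, on average: by that measure (under 40% early, over 60% late) it is central; where it lies on the way, in per cent of the stretch, is another measure.

How high is the climb? It comes out as a 33.5 kcal/mol barrier at ωB97M-V/def2-TZVP//B3LYP-D3(BJ)/def2-SVP in the gas phase, in electronic energy, above the minimum at the reactant end of the path. The optimised path itself has a 28.1 kcal/mol barrier at B3LYP-D3(BJ)/def2-SVP in the gas phase, in electronic energy, above the minimum at the reactant end of the path. The blind forecast of 33.0 kcal/mol for the barrier in electronic energy above the minimum at the reactant end of the path at B3LYP-D3(BJ)/def2-SVP in the gas phase came out 4.9 kcal/mol too high.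

Do the bonds change one after the other? Along the path C6-O2 changes before H9-C9. For the other pair, C6-O2 is half changed at 43% of the stretch of the path in which the bonds change, while H9-S4 is half changed at 68% of that stretch. The blind forecast that H9-S4 would change before C6-O2 along the path does not hold: along the path C6-O2 changes before H9-S4. On the number of stages, the forecast that the path would run in one stage holds: along the path the bonds change in one stage.

Then H9-S4 and H9-C9 are the bonds to read. Once 96% of the stretch of the path in which the bonds change lies behind, the electronic energy at B3LYP-D3(BJ)/def2-SVP in the gas phase has come to 15.0 kcal/mol above the minimum at the reactant end of the path; H9-S4 measures 1.37 Å (bond order 0.87), H9-C9 measures 1.85 Å (0.08), C6-O2 measures 2.37 Å (0.04). From the point at 96% of that stretch the energy has 12.8 kcal/mol yet to fall to the minimum at the product end of the path. The calculation gives a reaction energy of 2.2 kcal/mol at B3LYP-D3(BJ)/def2-SVP in the gas phase, in electronic energy, between the minima at the two ends of the path.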